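The diene `C/[CH:5]=[CH:1]\[CH:9]=[CH2:4]` carries a methyl group on C5, and C4 at its other end is a methylene end. The dienophile `CCC/[CH:7]=[N:6]/C` carries a propyl group on C7 and a methyl group on N6. Among the reacting carbons, C5 and C7 are the two with a carbon substituent.

Which bonds can form? Two new bonds join the partners, and there are two ways to pair the atoms. On the ortho paths C5-C7 and C4-N6 form, as in `C/[CH:5]=[CH:1]\[CH:9]=[CH2:4].CCC/[CH:7]=[N:6]/C>>CCC[C@@H:7]1[C@@H:5](C)[CH:1]=[CH:9][CH2:4][N:6]1C`. The propyl and methyl groups then stand on neighbouring ring carbons. On the meta paths C4-C7 and C5-N6 form, as in `C/[CH:5]=[CH:1]\[CH:9]=[CH2:4].CCC/[CH:7]=[N:6]/C>>CCC[C@H:7]1[CH2:4][CH:9]=[CH:1][C@H:5](C)[N:6]1C`, and C5 and C7 both end up bonded to N6. On all four paths C5-C1, C9-C4 and C7-N6 each drop to a single bond, and C1-C9 rises to a double bond. The reacting atoms form a ring of six atoms at each transition state. Each pairing has an endo and an exo path, named with propyl as the reference group. The ortho products are `CCC[C@@H]1[C@@H](C)C=CCN1C` for endo and `CCC[C@@H]1[C@H](C)C=CCN1C` for exo, and the meta products are `CCC[C@H]1CC=C[C@H](C)N1C` for endo and `CCC[C@H]1CC=C[C@@H](C)N1C` for exo.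

What would one predict from these structures alone? From the structures one would expect C7 to be the electron-poor end of the dienophile. The forecaster reasoned that the unsubstituted C4 would be the electron-rich end of the diene, and that C4-C7 with C5-N6 would be the matched pairing. The forecaster thought that the ortho paths would force two branched carbons together in C5-C7. The ortho paths should therefore sit higher. The forecaster argued that a saturated propyl group would have no orbitals to offer in the endo position. Exo should then lie lower for both pairings. The forecaster expected that the barriers would rise in the order exo meta, endo meta, exo ortho, endo ortho.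

The level is ωB97M-V/def2-TZVP//B3LYP-D3(BJ)/def2-SVP in the gas phase, the energies are given in electronic energy and a barrier is counted from the separated molecules, unless something else is named. Now the four paths side by side: the blind forecast that the barriers would rise in the order the exo meta path, the endo meta path, the exo ortho path and the endo ortho path does not hold: in rising order of the barrier in electronic energy above the separated molecules at ωB97M-V/def2-TZVP//B3LYP-D3(BJ)/def2-SVP in the gas phase: the exo meta path, 29.2 kcal/mol; the exo ortho path, 32.1 kcal/mol; the endo meta path, 35.1 kcal/mol, and the endo ortho path, 35.1 kcal/mol, about the same.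

How do the two exo paths compare? Here the barrier in electronic energy above the separated molecules at ωB97M-V/def2-TZVP//B3LYP-D3(BJ)/def2-SVP in the gas phase of the exo meta path lies 2.9 kcal/mol below that of the exo ortho path. The exo meta path is favoured over the exo ortho path, of the paths computed. Within the meta pair, the barrier in electronic energy above the separated molecules at ωB97M-V/def2-TZVP//B3LYP-D3(BJ)/def2-SVP in the gas phase of the endo meta path lies 5.9 kcal/mol above that of the exo meta path. The four barriers cover a range of 5.9 kcal/mol between the lowest and the highest value of the barrier in electronic energy above the separated molecules at ωB97M-V/def2-TZVP//B3LYP-D3(BJ)/def2-SVP in the gas phase in the series.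

The bond orders are of Wiberg's kind, in the IAO basis, at B3LYP-D3(BJ)/def2-SVP. How far have the new bonds come on the ortho paths? The endo ortho path shows 2.24 Å for C5-C7 and 2.03 Å for C4-N6 at the transition state of the endo ortho path. C5-C7 has made 38% of its change in bond order, and C4-N6 has made 44% of its change in bond order. Here the transition state of the endo ortho path is central. The exo ortho path shows 2.74 Å for C5-C7 and 1.83 Å for C4-N6 at the transition state of the exo ortho path. C5-C7 has made 22% of its change in bond order, and C4-N6 has made 55% of its change in bond order. C4-N6 is further along than C5-C7 at the transition state of the exo ortho path, and the transition state of the exo ortho path is early.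

And on the meta paths, where C4-C7 and C5-N6 are the new bonds? The endo meta path shows 2.19 Å for C4-C7 and 2.14 Å for C5-N6 at the transition state of the endo meta path. C4-C7 has made 39% of its change in bond order, and C5-N6 has made 40% of its change in bond order. C5-N6 and C4-C7 are about equally far along at the transition state of the endo meta path, and the transition state of the endo meta path is early. The exo meta path shows 2.33 Å for C4-C7 and 2.02 Å for C5-N6 at the transition state of the exo meta path. C4-C7 has made 33% of its change in bond order, and C5-N6 has made 44% of its change in bond order. Here the transition state of the exo meta path is early.

What do the four reactions come to overall? In rising order of the reaction energy in electronic energy between the separate, relaxed molecules of the two sides at ωB97M-V/def2-TZVP//B3LYP-D3(BJ)/def2-SVP in the gas phase: the endo meta path, -32.9 kcal/mol; the exo meta path, -31.8 kcal/mol, and the endo ortho path, -31.5 kcal/mol, and the exo ortho path, -30.9 kcal/mol, about the same.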